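Question: how does the computed barrier of the exchange between `C[C:5](=O)[OH:4]` and `[H]/N=[C:7](\C)[NH2:3]` depend on the level at which the energy is evaluated?

Four bonds change in this single step. C5-N3 forms and O4-C7 forms, while C5-O4 breaks and C7-N3 breaks. In the labelled reaction `C[C:5](=O)[OH:4].[H]/N=[C:7](\C)[NH2:3]>>C[C:5](=O)[NH2:3].[H]/N=[C:7](\C)[OH:4]` the acid carbon C5 carries the hydroxyl oxygen O4, and the imine carbon C7 carries the amino nitrogen N3. The two carbons swap these groups, which gives `C[C:5]([NH2:3])=O` and `[H]/N=[C:7](\C)[OH:4]`. At the saddle point the reacting atoms C5, O4, C7 and N3 form a ring of four atoms.

The saddle point and the minima on both sides were optimised at B3LYP-D3(BJ)/def2-SVP, and every other level enters as an energy evaluation on those structures. Two things are open. By how much does the barrier differ when each of the other levels is applied? And how high is it at each of them?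

An energy needs its convention: the level is B3LYP-D3(BJ)/def2-SVP in the gas phase and the energies are given in electronic energy, unless something else is named; a barrier is counted from the separated molecules.

The shifts are taken with the geometry's own level as the starting point. With the basis set kept, going from B3LYP-D3(BJ)/def2-SVP to B3LYP/def2-SVP//B3LYP-D3(BJ)/def2-SVP, in electronic energy in the gas phase, raises the barrier, counted from the separated molecules, by 6.3 kcal/mol. For the second level in the series, going from B3LYP-D3(BJ)/def2-SVP to M06-2X/def2-TZVP//B3LYP-D3(BJ)/def2-SVP, in electronic energy in the gas phase, raises the barrier, counted from the separated molecules, by 5.1 kcal/mol. For the third, going from B3LYP-D3(BJ)/def2-SVP to ωB97M-V/def2-TZVP//B3LYP-D3(BJ)/def2-SVP, in electronic energy in the gas phase, raises the barrier, counted from the separated molecules, by 3.2 kcal/mol.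

Now the barriers themselves, in the same order of levels. The optimisation level yields a 57.6 kcal/mol barrier in electronic energy above the separated molecules at B3LYP-D3(BJ)/def2-SVP in the gas phase. The single point that shares its basis set comes out as a 63.9 kcal/mol barrier in electronic energy above the separated molecules at B3LYP/def2-SVP//B3LYP-D3(BJ)/def2-SVP in the gas phase. Next stands a 62.7 kcal/mol barrier in electronic energy above the separated molecules at M06-2X/def2-TZVP//B3LYP-D3(BJ)/def2-SVP in the gas phase. The series closes with a 60.8 kcal/mol barrier in electronic energy above the separated molecules at ωB97M-V/def2-TZVP//B3LYP-D3(BJ)/def2-SVP in the gas phase.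

The reaction energies are a separate matter, counted between the two pairs of molecules. The geometry's own level has a reaction energy in electronic energy between the separate, relaxed molecules of the two sides at B3LYP-D3(BJ)/def2-SVP in the gas phase that comes to -0.4 kcal/mol. The first single point returns a reaction energy in electronic energy between the separate, relaxed molecules of the two sides at B3LYP/def2-SVP//B3LYP-D3(BJ)/def2-SVP in the gas phase that comes to -0.4 kcal/mol. Then comes a reaction energy in electronic energy between the separate, relaxed molecules of the two sides at M06-2X/def2-TZVP//B3LYP-D3(BJ)/def2-SVP in the gas phase that comes to -0.2 kcal/mol. The remaining evaluation has a reaction energy in electronic energy between the separate, relaxed molecules of the two sides at ωB97M-V/def2-TZVP//B3LYP-D3(BJ)/def2-SVP in the gas phase that comes to -0.1 kcal/mol.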